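What the forecaster could see in this case was the structures, the bonds that change, the level, the medium and the question; what it could not see was any number of the calculation. The step as drawn is `CC(C)C/[C:1](=[CH:8]/[C:7](C)=[N:4]/C)[CH3:5]>>CC(C)C[C:1](/[CH:8]=[C:7](/C)[NH:4]C)=[CH2:5]`. As drawn, from left to right, this step is a [1,5] sigmatropic shift of hydrogen from a methyl group, cis to the imine carbon and facing the lone pair of nitrogen, to the nitrogen of a 1-azadiene, giving a dienamine. H5 stands on C5, the methyl carbon attached to C1, and N4 carries a methyl group at the other end of the chain C5, C1, C8, C7, N4. In the drawing H5-N4 forms and H5-C5 breaks. C5-C1 rises to a double bond, C8-C7 rises to a double bond, C1-C8 drops to a single bond and C7-N4 drops to a single bond.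

From these structures the forecaster reasoned that H5 would travel within a cyclic array closed by the chain. It reasoned that the nitrogen lone pair would lower the cost of bending the imine into that cyclic geometry, compared with an all-carbon pentadiene. The forecaster expected a barrier somewhat below that of a purely hydrocarbon shift, but it thought that the cyclic arrangement would still exact a price. Conversion of the conjugated imine into the dienamine was thought to be roughly thermoneutral, so the transition state should sit near the middle of the path. The hydrogen should stand about equidistant from its two partners, and it should lean slightly toward nitrogen, since the nitrogen-hydrogen bond should be intrinsically shorter.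

The optimised structures begin on the carbon side of the transfer, with an H5-C5 distance of 1.10 Å at the reactant end of the path, and the transition state has an H5-C5 distance of 1.39 Å at the transition state. The forecast of 1.40 Å for H5-C5 came out 0.01 Å too long, which counts as a hit. On the nitrogen side, the product end of the path has an H5-N4 distance of 1.02 Å at the product end of the path, and the transition state has an H5-N4 distance of 1.32 Å at the transition state. The forecast of 1.32 Å for H5-N4 came out exactly right, which counts as a hit.

The next question is how far the bonds have come. Bond orders are Wiberg bond orders in the IAO basis and charges are IAO charges, at B3LYP-D3(BJ)/def2-SVP. The two bonds to hydrogen stand at a bond order of 0.44 for H5-N4 at the transition state and a bond order of 0.45 for H5-C5. Along the chain there are a bond order of 1.30 for C5-C1 and a bond order of 1.30 for C8-C7. The other two bonds of the chain stand at a bond order of 1.47 for C1-C8 and a bond order of 1.51 for C7-N4.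

The charges on the atoms of the transfer come next, with H5 with a charge of 0.16 e at the reactant end of the path and H5 with a charge of 0.21 e at the transition state. The carbon appears as C5 with a charge of -0.39 e at the reactant end of the path and C5 with a charge of -0.48 e at the transition state. The nitrogen appears as N4 with a charge of -0.31 e at the reactant end of the path and N4 with a charge of -0.28 e at the transition state.

H5-N4 has made 50% of its change in bond order, and H5-C5 has made 53% of its change in bond order. The computed structure has a synchronicity of 0.97 at the transition state. Along the path the bonds change in one stage. The blind forecast that the transition state would be central holds: the saddle point is central.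

For the energies, what follows is electronic energy at PBE0-D3(BJ)/def2-TZVP on geometries from B3LYP-D3(BJ)/def2-SVP in the gas phase, with each barrier counted from the reactant at its lowest located minimum, wherever nothing else is named. The step as a whole carries a reaction energy that comes to 2.0 kcal/mol in electronic energy between the reactant and the product, each at its lowest located minimum at PBE0-D3(BJ)/def2-TZVP//B3LYP-D3(BJ)/def2-SVP in the gas phase. Going from the gas phase to the SMD (solvation model based on density) continuum model of acetonitrile at B3LYP-D3(BJ)/def2-SVP, in electronic energy, moves the barrier, counted from the reactant at its lowest located minimum, by 0.4 kcal/mol: the two values count as about the same. Going from the gas phase to the SMD (solvation model based on density) continuum model of toluene at B3LYP-D3(BJ)/def2-SVP, in electronic energy, moves the barrier, counted from the reactant at its lowest located minimum, by 0.1 kcal/mol: the two values count as about the same. On the geometries optimised at B3LYP-D3(BJ)/def2-SVP, the saddle point's and those of the minima on both sides, the barrier in electronic energy above the reactant at its lowest located minimum in the gas phase comes to 22.8 kcal/mol at B3LYP-D3(BJ)/def2-SVP, 26.6 kcal/mol at B3LYP/6-31G(d), 26.5 kcal/mol at B3LYP-D3(BJ)/6-31G(d), 26.3 kcal/mol at M06-2X/6-311+G(d,p) and 22.3 kcal/mol at PBE0-D3(BJ)/def2-TZVP. The blind forecast of 33.0 kcal/mol for the barrier in electronic energy above the reactant at its lowest located minimum at PBE0-D3(BJ)/def2-TZVP//B3LYP-D3(BJ)/def2-SVP in the gas phase came out 10.7 kcal/mol too high.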